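The bonds to be made and broken are named by the atom labels of the reaction `COC(=O)[C@:4]12[C@@H](C)C[C@H:2]([CH:5]=[CH:3]1)[O:1][C:6]2=O>>COC(=O)[C:4]1=[CH:3][CH:5]=[CH:2]C[C@@H]1C.O=[C:6]=[O:1]`. The step drawn here, read from left to right, is a retro-Diels-Alder loss of carbon dioxide from the bicyclic adduct of a 2-pyrone and an alkene. The reactant is a bicycle whose bridgeheads, C4 and C2, are joined by three bridges of two atoms each: the alkene carbons C3 and C5, the lactone atoms C6 and O1, and a methylene group with a methyl-bearing carbon. C4 bears the methyl ester group and is bonded to C3, to C6 and to the methyl-bearing ring carbon. C2 bears one hydrogen and is bonded to C5, to O1 and to the methylene carbon. C6 carries a carbonyl oxygen. Two bonds break: C4-C6 and C2-O1. No bond forms between atoms that were apart in the reactant. C4-C3 rises to a double bond, C5-C2 rises to a double bond, and C3-C5 drops to a single bond. O1-C6 rises to a double bond, and C6, with its two oxygens, is the carbon of carbon dioxide. The other product is a methyl ester of a methyl-substituted cyclohexadiene, a six-membered carbon ring with two double bonds linked by one single bond. A reaction energy is the difference between the separate, relaxed molecules of the two sides; the comparison is of electronic energies in the gas phase; the geometries come from B3LYP-D3(BJ)/def2-SVP and stay the same at both levels. The reaction energy of this step is -17.3 kcal/mol at B3LYP/def2-SVP, -10.4 kcal/mol at B3LYP-D3(BJ)/def2-SVP: the reaction energy shifts by +6.9 kcal/mol. In this class, with 384 steps counted, the median shift is +6.2 kcal/mol and eight of ten fall between +5.5 kcal/mol and +7.2 kcal/mol; this step is among those counted and lies inside that span. For a further step of this class, the reaction energy at B3LYP-D3(BJ)/def2-SVP is estimated as the one at B3LYP/def2-SVP plus 6.2 kcal/mol; the margin is 1.0 kcal/mol, that span's farthest reach from its median; what the margin covers is the shift's spread among the counted steps, not the error of either level. On this step: -17.3 kcal/mol plus 6.2 kcal/mol gives -11.1 kcal/mol, where B3LYP-D3(BJ)/def2-SVP gives -10.4 kcal/mol, 0.7 kcal/mol away, inside the margin.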